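`N#C[C@@H]1[NH:2][CH:6]=[N:8][CH2:3]1`

Start with the bonds. C3-H3 breaks, and N2-H3 forms: a hydrogen leaves one ring carbon and ends up on a ring nitrogen. That is the whole traffic in atoms. Here is the step with its labels: `N#C[C@@H]1[NH:2][CH:6]=[N:8][CH2:3]1>>N#C[C@@H]1[NH2+:2][CH-:6][N:8]=[CH:3]1`.

Now read the reactant, `N#C[C@@H]1[NH:2][CH:6]=[N:8][CH2:3]1`. You have a ring of five atoms. N2 carries one hydrogen and sits next to the carbon that bears the cyano group. C6 is drawn with a double bond to N8, and N8 is joined to C3, the methylene carbon that gives up H3. What do you see in the product, `N#C[C@@H]1[NH2+:2][CH-:6][N:8]=[CH:3]1`? N2 now holds two hydrogens and a formal positive charge, and C6 carries a formal negative charge. N8-C6 drops to a single bond. C3-N8 rises to a double bond.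

What does the saddle point look like? There the reacting atoms form a ring of four atoms. The saddle point and the minima on both sides of it were optimised at B3LYP-D3(BJ)/def2-SVP, and the other two levels are single points on those structures.

Two questions are open. How high is the climb from the reactant minimum to this saddle point? And how does that number move when you change the level?

You need a convention for the energies. Here it is: unless something else is named, an energy here is an electronic energy at B3LYP-D3(BJ)/def2-SVP in the gas phase, and a barrier is counted from the minimum at the reactant end of the path.

Take the shifts one level after the other. For the step to M06-2X/def2-TZVP, the calculation finds that in electronic energy in the gas phase, the change from B3LYP-D3(BJ)/def2-SVP to M06-2X/def2-TZVP//B3LYP-D3(BJ)/def2-SVP moves the barrier, counted from the minimum at the reactant end of the path, by 0.9 kcal/mol, which counts as about the same. For the step to ωB97M-V/def2-TZVP, the calculation finds that in electronic energy in the gas phase, the change from B3LYP-D3(BJ)/def2-SVP to ωB97M-V/def2-TZVP//B3LYP-D3(BJ)/def2-SVP moves the barrier, counted from the minimum at the reactant end of the path, by 0.6 kcal/mol, which counts as about the same.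

And the barriers themselves, in that order of levels? According to the calculation, keeping the structures of the saddle point and of the minima on both sides as B3LYP-D3(BJ)/def2-SVP gave them, the barrier in electronic energy above the minimum at the reactant end of the path in the gas phase is 74.4 kcal/mol at B3LYP-D3(BJ)/def2-SVP, 75.3 kcal/mol at M06-2X/def2-TZVP and 75.0 kcal/mol at ωB97M-V/def2-TZVP.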